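In `C[C:1](=[O:5])[C:9](F)=[C:4](C)[CH3:3]>>C/[C:1]([OH:5])=[C:9](\F)[C:4](C)=[CH2:3]` one bond has to be made, H3-O5, and one has to be broken, H3-C3. The step drawn here, read from left to right, is a [1,5] sigmatropic shift of hydrogen from a methyl group, cis to the carbonyl group, to the oxygen of an enone or enal, giving a dienol. The reactant `C[C:1](=[O:5])[C:9](F)=[C:4](C)[CH3:3]` is a fluorinated enone: the carbonyl carbon C1 carries O5 and a methyl group and is joined to C9, C9 carries a fluorine atom and is double-bonded to C4, and C4 carries two methyl groups, one of which is C3, the carbon that holds H3. Between the heavy atoms, C3-C4 rises to a double bond, C4-C9 drops to a single bond, C9-C1 rises to a double bond and C1-O5 drops to a single bond. In the product `[CH2:3]=[C:4](C)/[C:9](F)=[C:1](/C)[OH:5]`, O5 bears the former H3 as a hydroxyl group on C1, and C3 is a methylene end on C4. Counted from the reactant at its lowest located minimum: electronic energies, gas phase, geometries from B3LYP-D3(BJ)/def2-SVP throughout. At B3LYP-D3(BJ)/def2-SVP this step's barrier is 31.0 kcal/mol, at B3LYP-D3(BJ)/def2-TZVP 31.9 kcal/mol: a move by +0.9 kcal/mol. Its class, 225 steps computed alike, has a median of +1.1 kcal/mol for that change, with eight of ten from +0.7 kcal/mol to +1.7 kcal/mol: this step lies inside that span. The barrier at B3LYP-D3(BJ)/def2-TZVP of a next step computed alike is estimated by its barrier at B3LYP-D3(BJ)/def2-SVP with the class's median added, give or take 0.6 kcal/mol: eight of ten or more of the steps counted came within the allowance. If nothing is added, this step's barrier at B3LYP-D3(BJ)/def2-SVP is 0.9 kcal/mol off the one at B3LYP-D3(BJ)/def2-TZVP; the class's median added gives a sum of 32.1 kcal/mol, 0.2 kcal/mol away: within the allowance. This step is itself among the 225 steps counted.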